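Let us take stock of what the forecaster could see, and what not. It saw the reactant `C=[C:4](/[CH:6]=[N:1]/O)[CH2:8]C` and the product `C=[C:4]=[CH:6][N:1](O)[CH2:8]C`, and it was told which bonds change. It saw no number from any calculation.

What do the drawings alone tell you? In the reactant C8, the methylene carbon of the ethyl group, is bonded to C4. In the product it is bonded to N1, which bears the hydroxyl group on both sides. The bond C8-N1 forms and C8-C4 breaks. Between C4 and N1 stands C6, so the reacting atoms close a ring of four. In the drawings C4-C6 rises to a double bond, and C6-N1 drops to a single bond.

How did the forecast run? The forecaster reasoned that a saturated carbon would have to bridge both termini with one poorly oriented orbital. It thought that the ethyl group offers no substituent that could stabilise a migrating carbon with partial radical character. To the forecaster the hydroxyl group should make the nitrogen a reluctant acceptor of an alkyl group. On the barrier, the forecaster concluded that an unassisted alkyl shift of this kind should be thermally difficult. The forecaster judged the cumulated double bonds of the product to be less comfortable than the conjugated reactant, and it expected the product to lie above the reactant. The forecaster inferred that the transition state would therefore be late. For the lengths, it expected the breaking bond to be quite stretched, and it expected the forming bond to be fairly short already.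

Now to the calculation.

The saddle point and the energies are the RGD1 data set's: electronic energies at B3LYP-D3/TZVP in the gas phase, each side as the set optimised it. The set assigned the saddle point to this reaction with a trained classifier and reports no path followed from it at a DFT level. Bond orders (Wiberg, IAO basis) and IAO charges are ours, at B3LYP-D3(BJ)/def2-SVP on the set's geometries.

Where do the two bonds to C8 stand? The saddle point shows lengths of 2.18 Å for C8-N1 and 2.40 Å for C8-C4 at the transition state. The calculation gives C8-N1 with a bond order of 0.41 and C8-C4 with a bond order of 0.37. On how far each has come: C8-N1 has made 42% of its change in bond order, and C8-C4 has made 63% of its change in bond order. For the pair you find that the two forming and breaking bonds have made 52% of their change in bond order on average. The other two bonds of the ring appear as C4-C6 with a bond order of 1.49 and C6-N1 with a bond order of 1.43.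

How high is the climb? The calculation gives a barrier above the reactant that comes to 96.9 kcal/mol. For the two sides it gives a reaction energy that comes to 32.1 kcal/mol. For the way back it gives a reverse barrier of 64.8 kcal/mol above the product.

Now go through the items one by one. On the forming bond: the blind forecast of 2.02 Å for C8-N1 at the transition state is 0.16 Å shorter than the calculated value. On the breaking bond: the forecast of 2.20 Å for C8-C4 is 0.20 Å shorter than the calculated value. On the position of the saddle point: the blind forecast that the transition state would be late does not hold: the transition state is central. On the height: the blind forecast of 55.0 kcal/mol for the barrier lies 41.9 kcal/mol under the calculated value.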